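Take the two molecules as drawn: `[CH3:9][OH:8].C[C@H](c1ccc(Br)cc1)[CH:4]=[O:1]>>[CH2:9]=[O:8].C[C@H](c1ccc(Br)cc1)[CH2:4][OH:1]`. On one side, C9 carries O8 and three hydrogens, among them H9, and O8 carries H8. On the other side, C4 carries a double bond to O1, one hydrogen, and a carbon that bears a methyl group and a ring with bromine on it.

As drawn, from left to right, this step is an uncatalysed transfer of two hydrogens from an alcohol to a carbonyl group.

What has to change? You can read that off the two sides. H9 leaves C9 and the new bond H9-C4 forms; H8 leaves O8 and the new bond H8-O1 forms. So H9-C9 and O8-H8 break, two bonds going and two arriving. C9-O8 rises to a double bond, and C4-O1 drops to a single bond.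

What would you expect from the structures alone? The forecaster reasoned that no outside group would hold the oxygens, so the partners would have to pay for the reorganisation themselves. It concluded that the step should be costly. The forecaster reasoned that both hydrogens would move through a single cyclic arrangement, so one transition state should carry the whole change. The forecaster expected the step to be uphill because the smaller carbonyl would be the less stabilised one, and it reasoned that the transition state should sit late. The forecaster reasoned that O1 would turn basic only as hydride reached C4, so the breaking of O8-H8 should run ahead of the forming of H8-O1.

Now to the calculation. What follows is electronic energy at B3LYP-D3(BJ)/def2-SVP in the gas phase wherever nothing else is named, with each barrier counted from the complex of the two partners. Charges are IAO charges and bond orders are Wiberg bond orders in the IAO basis.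

Take H9-C4 and H8-O1 as your guides along the path: at 26% of the stretch of the path in which the bonds change the electronic energy at B3LYP-D3(BJ)/def2-SVP in the gas phase is 16.2 kcal/mol above the complex of the two partners, with H9-C4 at 1.72 Å (bond order 0.11), H8-O1 at 1.50 Å (0.15), H9-C9 at 1.12 Å (0.84), O8-H8 at 0.98 Å (0.72).

Where does the transition state lie? The transition state lies at 52% of the stretch of the path in which the bonds change. The blind forecast that the transition state would be late does not hold: judged by how far the bond changes have come, the transition state is central.

How high does that point stand? The calculation finds a barrier of 30.0 kcal/mol in electronic energy above the complex of the two partners at B3LYP-D3(BJ)/def2-SVP in the gas phase. Beside it stands a barrier of 36.2 kcal/mol in electronic energy above the complex of the two partners at ωB97M-V/def2-TZVP//B3LYP-D3(BJ)/def2-SVP in the gas phase. The blind forecast of 40.0 kcal/mol for the barrier in electronic energy above the complex of the two partners at B3LYP-D3(BJ)/def2-SVP in the gas phase came out 10.0 kcal/mol too high.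

And do the four bonds change together or one after the other? H9-C4, H8-O1, H9-C9 and O8-H8 are about equally far along at the transition state. Now the sequence at H8: the blind forecast that O8-H8 would change before H8-O1 along the path stays open: the calculation does not settle it. As for the shape of the path, the forecast that the path would run in one stage holds: the path has a single stage.

Turn now to H9-C9 and O8-H8: at 96% of the stretch of the path in which the bonds change the electronic energy at B3LYP-D3(BJ)/def2-SVP in the gas phase is 13.2 kcal/mol above the complex of the two partners, with H9-C4 at 1.12 Å (bond order 0.87), H8-O1 at 0.98 Å (0.76), H9-C9 at 1.87 Å (0.07), O8-H8 at 1.62 Å (0.11). The point at 96% of that stretch is not the path's end: its energy stands 11.3 kcal/mol above the minimum at the product end of the path. The calculation gives a 1.9 kcal/mol reaction energy in electronic energy between the minima at the two ends of the path at B3LYP-D3(BJ)/def2-SVP in the gas phase.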